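`C[S:7]CC1CCCC1.[CH3:1][Br:9]`

Take a look at what is drawn before anything else. Sulfur S7 carries a methyl group and a cyclopentylmethyl group. That second group holds a five-membered ring, and one carbon stands between that ring and the sulfur. The other molecule is a single methyl carbon, C1, bonded to bromine, Br9. Here is the step: `C[S:7]CC1CCCC1.[CH3:1][Br:9]>>C[S@@+:7](CC1CCCC1)[CH3:1].[Br-:9]`. What has to change? The S7-C1 bond forms and the C1-Br9 bond breaks. On the right you find sulfur with a positive charge and bromine as a free anion. The step drawn here, read from left to right, is a bimolecular alkylation of a sulfide by an alkyl halide to a sulfonium salt.

What would you expect from the structures alone? The forecaster reasoned that both alkyl groups should make sulfur a soft, capable nucleophile. It reasoned that the small methyl carbon should be open to attack from the back. The forecaster judged bromide a good leaving group. It concluded that the barrier should be typical of a neutral sulfur nucleophile displacing bromide from a methyl carbon. And the overall energy? The forecaster thought the new sulfur-carbon bond would be somewhat weaker than the carbon-bromine bond lost. It reasoned that the gain from solvating the ions would be moderate, with the cation's charge spread over three alkyl groups and the bromide large. The forecaster expected the step to run downhill.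

Now for a number. First comes the convention: barriers are counted from the separated molecules; unless something else is named they are given in electronic energy, in a conductor-like polarizable continuum model of acetonitrile, at ωB97M-V/def2-TZVP//B3LYP-D3(BJ)/ma-def2-SVP (with p functions on hydrogen); the geometries were optimised in that medium too. How high is the climb, then? The calculation gives a barrier in electronic energy above the separated molecules at ωB97M-V/def2-TZVP//B3LYP-D3(BJ)/ma-def2-SVP (with p functions on hydrogen) in a conductor-like polarizable continuum model of acetonitrile that comes to 15.8 kcal/mol. On the height of that climb, the blind forecast of 20.0 kcal/mol for the barrier in electronic energy above the separated molecules at ωB97M-V/def2-TZVP//B3LYP-D3(BJ)/ma-def2-SVP (with p functions on hydrogen) in a conductor-like polarizable continuum model of acetonitrile lies 4.2 kcal/mol over the calculated value.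

Where does a count like that begin? Two answers are open to you. The calculation also arrives at a barrier in electronic energy above the complex of the two partners at ωB97M-V/def2-TZVP//B3LYP-D3(BJ)/ma-def2-SVP (with p functions on hydrogen) in a conductor-like polarizable continuum model of acetonitrile that comes to 17.5 kcal/mol. How far apart do the two zeros lie? Counted from the complex of the two partners the barrier in electronic energy at B3LYP-D3(BJ)/ma-def2-SVP (with p functions on hydrogen) in a conductor-like polarizable continuum model of acetonitrile is 2.3 kcal/mol higher than counted from the separated molecules. One caution: in a basis of this size each partner borrows the other's basis functions once the two are close, which lowers the complex and the transition state by a few kcal/mol against the separated molecules (basis-set superposition).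

Now hold the geometries still and change only the method. What happens to the number? With the saddle point and the minima on both sides kept as optimised at B3LYP-D3(BJ)/ma-def2-SVP (with p functions on hydrogen), the barrier in electronic energy above the separated molecules in a conductor-like polarizable continuum model of acetonitrile comes to 9.6 kcal/mol at B3LYP-D3(BJ)/ma-def2-SVP (with p functions on hydrogen), 9.4 kcal/mol at B3LYP-D3(BJ)/def2-TZVP, 11.9 kcal/mol at PBE0-D3(BJ)/def2-TZVP, 16.2 kcal/mol at ωB97X-D/def2-TZVP and 15.8 kcal/mol at ωB97M-V/def2-TZVP.

Last comes the medium, and you can follow it from the start of the scale. Going from the gas phase to a conductor-like polarizable continuum model of acetonitrile at B3LYP-D3(BJ)/ma-def2-SVP (with p functions on hydrogen), both on the geometries optimised in a conductor-like polarizable continuum model of acetonitrile, in electronic energy, lowers the barrier, counted from the separated molecules, by 8.6 kcal/mol. Now take the other two media. Going from the gas phase to a conductor-like polarizable continuum model of dichloromethane at B3LYP-D3(BJ)/ma-def2-SVP (with p functions on hydrogen), both on the geometries optimised in a conductor-like polarizable continuum model of acetonitrile, in electronic energy, lowers the barrier, counted from the separated molecules, by 7.6 kcal/mol. Going from the gas phase to a conductor-like polarizable continuum model of water at B3LYP-D3(BJ)/ma-def2-SVP (with p functions on hydrogen), both on the geometries optimised in a conductor-like polarizable continuum model of acetonitrile, in electronic energy, lowers the barrier, counted from the separated molecules, by 8.8 kcal/mol.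

Where does the step lead, once you are over the saddle point? The path shows a -13.6 kcal/mol reaction energy in electronic energy between the minima at the two ends of the path at B3LYP-D3(BJ)/ma-def2-SVP (with p functions on hydrogen) in a conductor-like polarizable continuum model of acetonitrile. It also shows a -13.9 kcal/mol reaction energy in electronic energy between the minima at the two ends of the path at ωB97M-V/def2-TZVP//B3LYP-D3(BJ)/ma-def2-SVP (with p functions on hydrogen) in a conductor-like polarizable continuum model of acetonitrile. The separate molecules give a -10.0 kcal/mol reaction energy in electronic energy between the separate, relaxed molecules of the two sides at ωB97M-V/def2-TZVP//B3LYP-D3(BJ)/ma-def2-SVP (with p functions on hydrogen) in a conductor-like polarizable continuum model of acetonitrile. The blind forecast of -3.0 kcal/mol for the reaction energy in electronic energy between the separate, relaxed molecules of the two sides at ωB97M-V/def2-TZVP//B3LYP-D3(BJ)/ma-def2-SVP (with p functions on hydrogen) in a conductor-like polarizable continuum model of acetonitrile lies 7.0 kcal/mol over the calculated value.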